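Two bonds have to be made in `CC(=O)/[CH:3]=[N+:2](/C)[O-:5].C=CC[CH:8]=[CH2:6]>>C=CC[C@H:8]1[C@@H:3](C(C)=O)[N:2](C)[O:5][CH2:6]1`: C3-C8 and O5-C6. And what gives way? No bond breaks outright, but C3-N2 drops to a single bond and C8-C6 drops to a single bond.

Look at the left side. N2 carries a formal positive charge, O5 a formal negative one, and C3 holds the acetyl group. On the other partner, C8 holds the allyl group, whose own double bond stays as drawn. Now look at the right side: C3, N2, O5, C6 and C8 make up a ring of five atoms, and the formal charges are gone. The step drawn here, read from left to right, is a 1,3-dipolar cycloaddition of a nitrone to an alkene. You are looking at the exo saddle point of this step, with the acetyl carbonyl group s-trans to the C3-N2 double bond.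

How high is it, then? And does the barrier have a single value, or several? Let's agree on terms before you write anything down. To fix the convention, what follows is electronic energy at ωB97M-V/def2-TZVP on geometries from B3LYP-D3(BJ)/def2-SVP in the gas phase, with each barrier counted from the separated molecules, wherever nothing else is named. This step has a barrier that comes to 14.3 kcal/mol above the separated molecules, in electronic energy at ωB97M-V/def2-TZVP//B3LYP-D3(BJ)/def2-SVP in the gas phase.

You keep the structures in hand; now swap only the method. What happens to the figure? With the saddle point and the minima on both sides kept as optimised at B3LYP-D3(BJ)/def2-SVP, the barrier in electronic energy above the separated molecules in the gas phase comes to 9.6 kcal/mol at B3LYP-D3(BJ)/def2-SVP, 12.6 kcal/mol at M06-2X/6-311+G(d,p), 10.2 kcal/mol at M06-2X/6-31G(d), 12.6 kcal/mol at PBE0-D3(BJ)/def2-TZVP and 14.3 kcal/mol at ωB97M-V/def2-TZVP. Notice that the list starts from the level that produced the geometries. How does each other level stand against that one? Take the three shifts in turn. To begin with, from B3LYP-D3(BJ)/def2-SVP to M06-2X/6-31G(d)//B3LYP-D3(BJ)/def2-SVP the barrier, counted from the separated molecules, moves by 0.6 kcal/mol: the two values count as about the same; both barriers are in electronic energy in the gas phase. Next, from B3LYP-D3(BJ)/def2-SVP to M06-2X/6-311+G(d,p)//B3LYP-D3(BJ)/def2-SVP the barrier, counted from the separated molecules, rises by 3.0 kcal/mol; both barriers are in electronic energy in the gas phase. Then, from B3LYP-D3(BJ)/def2-SVP to PBE0-D3(BJ)/def2-TZVP//B3LYP-D3(BJ)/def2-SVP the barrier, counted from the separated molecules, rises by 3.0 kcal/mol; both barriers are in electronic energy in the gas phase.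

Where does the step lead, once the ring is closed? The path ends on a -26.5 kcal/mol reaction energy between the minima at the two ends of the path, in electronic energy at ωB97M-V/def2-TZVP//B3LYP-D3(BJ)/def2-SVP in the gas phase. Beside it stands a -19.3 kcal/mol reaction energy between the minima at the two ends of the path, in electronic energy at B3LYP-D3(BJ)/def2-SVP in the gas phase.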